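A: The reaction as drawn: `[CH2:5]1[C@@]2(/C=C3/OC(C(=C3[C@@H](OC(/C(C)=C/C)=O)C[C@]3(O2)CO[C@@H]1[C@@H]3O)COC)=O)C.c12c(C([N:1]([O:3])C2=O)=O)cccc1>>O1[C@@]2(C)/C=C3\C(=C(C(=O)O3)COC)[C@@H](OC(/C(C)=C/C)=O)C[C@@]13CO[C@@H]([CH:5]2)[C@@H]3O.C1(=O)[N:1](C(c2c1cccc2)=O)[OH:3]`. C5 is a ring methylene carbon with two hydrogens, H5 among them. C5 itself bears no oxygen. One neighbour is a ring carbon with one hydrogen and an ether oxygen; the other is a quaternary carbon holding a methyl group, an ether oxygen and an alkenyl carbon. On the other partner, O3 sits on N1, and N1 sits between two carbonyl carbons. In the reactant O3 bears no hydrogen.

B: What has to change?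

A: H5-O3 forms and C5-H5 breaks. In the product C5 carries one hydrogen and O3 carries the former H5. The reaction is a hydrogen atom transfer to the phthalimide N-oxyl radical.

B: Both neighbours of C5 carry oxygen, and N1 carries two carbonyl groups. Do these groups raise or lower the climb? And how is H5 shared between C5 and O3 in the transition state?

A: Take the geometry first. The saddle point shows 1.20 Å for H5-O3 and 1.36 Å for C5-H5. Beside those stand a C5-H5 distance of 1.09 Å at the path's start and an H5-O3 distance of 0.98 Å at the path's end.

B: N1-O3 is drawn as a single bond on both sides. What do its lengths look like?

A: That bond has an N1-O3 distance of 1.25 Å at the reactant end, an N1-O3 distance of 1.33 Å in the transition structure and an N1-O3 distance of 1.37 Å at the path's end.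

B: Now the energy. How high does the barrier lie?

A: For the energies, the measure is gas-phase electronic energy, from the complex of both partners. The geometries and energies rest on OrbMol v2 (a neural network potential). The potential was fitted to ωB97M-V with def2-TZVPD. A small network taught on like steps at the potential's target DFT level corrected each electronic energy. The calculation puts the step at a barrier that comes to 28.8 kcal/mol. The barrier counts from one conformer and arrangement of the partners, and a lower one is not ruled out.

B: And the balance of the whole step?

A: The step carries an 18.7 kcal/mol reaction energy, between the minima at either end, the products lying together as one complex. Electronic energies include no zero-point energy, and a hydrogen moves in this step. The drawing leaves out a hydrogen bond from a hydroxyl hydrogen that stays on its atom to a carbonyl oxygen (two bonds from N1), present at all three points.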